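`NC(=O)[c:3]1[c:2]([NH:5][C:1](=[O:8])[c:6]2[nH]c3c([cH:4]2)cccc3)sc(c1)-c1ccccc1`

Start with the neighbours of the bond C1-N5. C1 carries the carbonyl oxygen O8 and, through C6, an indole ring; N5 carries the hydrogen H5 and, through C2, a thiophene ring. Here is the whole molecule: `NC(=O)[c:3]1[c:2]([NH:5][C:1](=[O:8])[c:6]2[nH]c3c([cH:4]2)cccc3)sc(c1)-c1ccccc1`. The thiophene also holds a primary amide on C3, beside C2, and a phenyl ring on the carbon next to its sulfur.

What moves here? No bond forms or breaks: this is a rotation around the bond from carbon to nitrogen in an N-aryl amide. Picture the amide group as a hinge between the indole on one side and the thiophene on the other. The source of energies and structures is OrbMol v2 (a neural network potential). Keep your eye on N5 and on both ring systems as you follow the turn.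

Which neighbour of N5 faces O8 at each end? The side of O8 is held by C2 at the outset and by H5 at the finish. How far round does the hinge travel? The torsion angle O8-C1-N5-H5 runs from about 180° at the outset to 69° at the top and to about 15° at the finish. The torsion O8-C1-N5-C2 is about 0° at the outset, -68° at the top and about -150° at the finish. Where do those neighbours stand halfway through the turn? At the top C2 and H5 straddle the carbonyl plane and lean toward O8. What happens to the hinge bond itself? At the outset C1-N5 is 1.36 Å, at the top 1.44 Å, at the finish 1.38 Å. Does N5 keep its bonds in one plane? At the top the angle sum at N5 comes to about 345°; it is 360° at the outset and 359° at the finish. And do the rings stay in line with the amide group? The departure from flat about C2-N5 is about 0° at the outset, about 30° at the top and about 5° at the finish. At the top the departure from flat about C1-C6 comes to about 0°; it is about 0° at the outset and about 30° at the finish.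

Now turn to the energies. The measure is gas-phase electronic energy, from the first minimum. The path crosses a barrier of 17.6 kcal/mol. One starting conformer underlies the barrier. The step ends 10.2 kcal/mol above its start. The potential approximates ωB97M-V with def2-TZVPD. You can also read off a return barrier of 7.4 kcal/mol. Just one of the two ways over the top was followed.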